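The ring in which the bonds change holds five reacting atoms at the saddle point of this step: `CC[N:3]=[N+:5]=[N-:2].CC(=O)OC[C:4]#[C:1]C>>CC[n:3]1[n:5][n:2][c:4](COC(C)=O)[c:1]1C`.

What can be read from the drawing alone? On the left, N3 carries the ethyl group and is bonded to N5, which is bonded to N2; N5 has a positive formal charge and N2 a negative one. The other molecule holds the triple bond C1-C4. C1 bears a methyl group, and C4 bears a methylene group that leads through oxygen to the ester group. On the right, N3 is bonded to C1 and N2 is bonded to C4, so two bonds form: N3-C1 and N2-C4. In the drawn product, N3, N5, N2, C4 and C1 make up a five-membered ring.

The step drawn here, read from left to right, is a 1,3-dipolar cycloaddition of an azide to an alkyne.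

A barrier means little until its level is named, so where do these structures come from? The saddle point and the minima on both sides were optimised at B3LYP-D3(BJ)/def2-SVP. The levels ωB97M-V/def2-TZVP and ωB97X-D/def2-TZVP are single points on those geometries. Two questions stay open. How high is the barrier at each level, and how far apart do the numbers lie?

Unless something else is named, an energy here is an electronic energy at B3LYP-D3(BJ)/def2-SVP in the gas phase and a barrier is counted from the separated molecules.

The calculation assigns this step a barrier of 13.2 kcal/mol in electronic energy above the separated molecules at B3LYP-D3(BJ)/def2-SVP in the gas phase. What does a single point on the same structures say? The next level brings a barrier of 18.6 kcal/mol in electronic energy above the separated molecules at ωB97M-V/def2-TZVP//B3LYP-D3(BJ)/def2-SVP in the gas phase. The remaining single point returns a barrier of 20.9 kcal/mol in electronic energy above the separated molecules at ωB97X-D/def2-TZVP//B3LYP-D3(BJ)/def2-SVP in the gas phase.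

And what of the two ends of the step, the product against the starting molecules? The geometry's own level yields a reaction energy that comes to -78.3 kcal/mol in electronic energy between the separate, relaxed molecules of the two sides at B3LYP-D3(BJ)/def2-SVP in the gas phase. The next single point brings a reaction energy that comes to -78.3 kcal/mol in electronic energy between the separate, relaxed molecules of the two sides at ωB97M-V/def2-TZVP//B3LYP-D3(BJ)/def2-SVP in the gas phase. The remaining one returns a reaction energy that comes to -77.0 kcal/mol in electronic energy between the separate, relaxed molecules of the two sides at ωB97X-D/def2-TZVP//B3LYP-D3(BJ)/def2-SVP in the gas phase.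

How large is each gap in the barrier, set against the level that supplied the geometries? Taken in the same order, in electronic energy in the gas phase, the change from B3LYP-D3(BJ)/def2-SVP to ωB97M-V/def2-TZVP//B3LYP-D3(BJ)/def2-SVP raises the barrier, counted from the separated molecules, by 5.4 kcal/mol. For the remaining single point, in electronic energy in the gas phase, the change from B3LYP-D3(BJ)/def2-SVP to ωB97X-D/def2-TZVP//B3LYP-D3(BJ)/def2-SVP raises the barrier, counted from the separated molecules, by 7.7 kcal/mol.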